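`C/[CH:9]=[CH:8]\[CH:2]=[CH2:4].COC(=O)[CH:3]=[CH2:5]`

The ring of atoms in which the bonds change has six members, C2, C8, C9, C5, C3 and C4, in the reaction `C/[CH:9]=[CH:8]\[CH:2]=[CH2:4].COC(=O)[CH:3]=[CH2:5]>>COC(=O)[C@H:3]1[CH2:4][CH:2]=[CH:8][C@@H:9](C)[CH2:5]1`. One molecule is a diene of five carbons, with the double bonds C4-C2 and C8-C9 joined through the single bond C2-C8. C4 is a methylene end. C9, the other end, carries a methyl group, which stands cis to C2 across C8-C9. The second molecule is methyl acrylate: C3 carries the methyl ester group, and C5 is the methylene end of the double bond C3-C5. The transition state taken here is exo, with the carbonyl group on C3 s-cis. Two bonds form: C4-C3 closes between the diene's methylene end and the ester-bearing carbon, and C9-C5 closes between the methyl-bearing carbon and the acrylate's methylene end. C4-C2, C8-C9 and C3-C5 each drop to a single bond, and C2-C8 rises to a double bond. The product is a cyclohexene with the ester group on C3 and the methyl group on C9, two ring positions joined through C5.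

This reaction's class has a card (a summary in numbers, counted over reactions of one class), which rests on 50 reactions of our own computing; each is, as drawn, a Diels-Alder reaction; they all pair itaconic anhydride or a monosubstituted alkene with a 1-substituted or 2-substituted open-chain diene, or a 1,1-disubstituted alkene with a 2-substituted one; where a reaction has more than one path, the card counts the one that puts the dienophile's carbonyl group on its double bond exo (away from the diene's inner carbons) and places the carbon that bears it 1,3 to the diene's substituted carbon on the new ring. A barrier counts from the separated molecules; all energies are electronic, at ωB97M-V/def2-TZVP//B3LYP-D3(BJ)/def2-SVP in the gas phase. Half of the card's barriers lie under 16.7 kcal/mol, half over it; the middle eight tenths reach from 15.3 kcal/mol to 22.0 kcal/mol. As an estimate for a member left out, the median of the others has a mean absolute error of 2.0 kcal/mol; for 72% of the members it lies within two kcal/mol. Without this reaction in the count the card's median, its estimate, is 16.7 kcal/mol. 21.9 kcal/mol is the barrier from this reaction's own calculation. That lies at the upper edge of the span of the card's middle eight tenths, within 0.1 kcal/mol of that end. The estimate stands 5.2 kcal/mol too low, which is larger than the 2.0 kcal/mol that the card errs by on the mean. The card tells the two forming bonds by their length: in each of its reactions the shorter one and the longer one; at the saddle point, in eight of ten of the card's reactions the shorter forming bond (C9-C5 here) measures between 2.05 Å and 2.13 Å; the card's estimate is 2.10 Å, the calculated length 2.14 Å; in eight of ten of the card's reactions the longer forming bond (C4-C3 here) measures between 2.39 Å and 2.50 Å; the card's estimate is 2.46 Å, the calculated length 2.40 Å.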